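In `CO[C:4](=[CH2:3])[O:8][CH2:7][C:1]#[C:6]c1cccnc1>>CO[C:4]([CH2:3][C:6](c1cccnc1)=[C:1]=[CH2:7])=[O:8]`, which bonds change, how high is the climb, and what does the transition state look like?

On seeing these structures, the forecaster thought of one concerted shift through a ring of six atoms. As drawn, from left to right, this step is a propargyl Claisen-type [3,3]-sigmatropic rearrangement to an allene.

Let us read the drawing together. C3 is a methylene end, doubly bonded to C4, and C4 carries a methoxy group and O8. O8 is joined to C7, a methylene group on the alkyne carbon C1, and the other alkyne carbon, C6, carries the pyridine ring. C3-C6 forms and O8-C7 breaks. C4-O8 rises to a double bond and C3-C4 drops to a single bond. C7-C1 rises to a double bond and C1-C6 drops to a double bond, so the alkyne becomes an allene.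

The forecaster reasoned that the methoxy group on C4 would push density into C3 and loosen the breaking carbon-oxygen bond. That push should ease the climb and should stretch the breaking bond further than in a parent without the methoxy group. The pyridine ring on C6 should help as well, by delocalizing the partial charge or radical character developing at that end. The forecaster expected a cost on the other side, since a propargyl frame would be stiffer than an allyl one and the alkyne would have to bend out of line. The forecaster judged that help and penalty would settle the barrier between them. It reasoned that the step would release energy because an ester double bond would replace a carbon-carbon double bond, and that this would pull the transition state toward the reactant side. The forecaster argued that bending the alkyne would hold it back from that side. For the geometry, it guessed one length for the forming bond and one for the breaking bond, both partway between reactant and product values. The forecaster concluded that the transition state would be central.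

Now to the calculation. The path runs in one stage, and the saddle point on it carries a single imaginary frequency of 508i cm-1. C3-C6 makes up 39% of the stretching of the two forming and breaking bonds in the imaginary mode, and O8-C7 makes up 61% of the stretching of the two forming and breaking bonds in the imaginary mode.

How high is the climb? Energies are given in electronic energy at ωB97M-V/def2-TZVP//B3LYP-D3(BJ)/def2-SVP in the gas phase and a barrier is counted from the minimum at the reactant end of the path, unless something else is named. The calculation gives a 23.3 kcal/mol barrier in electronic energy above the minimum at the reactant end of the path at ωB97M-V/def2-TZVP//B3LYP-D3(BJ)/def2-SVP in the gas phase. The blind forecast of 27.0 kcal/mol for the barrier in electronic energy above the minimum at the reactant end of the path at ωB97M-V/def2-TZVP//B3LYP-D3(BJ)/def2-SVP in the gas phase proved 3.7 kcal/mol too high. For the step as a whole, the computed figure is a -40.3 kcal/mol reaction energy in electronic energy between the minima at the two ends of the path at ωB97M-V/def2-TZVP//B3LYP-D3(BJ)/def2-SVP in the gas phase.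

Next come the distances. For the forming bond, the optimised structures have C3-C6 measuring 1.53 Å at the product end of the path and C3-C6 measuring 2.31 Å at the transition state. The forecast of 2.25 Å for C3-C6 proved 0.06 Å too short, which counts as a hit. The breaking bond shows O8-C7 measuring 1.43 Å at the reactant end of the path and O8-C7 measuring 1.76 Å at the transition state. The forecast of 2.00 Å for O8-C7 proved 0.24 Å too long.

Bond orders give a second view of the saddle point. By bond order is meant the Wiberg bond order in the IAO basis, by charge the IAO charge, at B3LYP-D3(BJ)/def2-SVP. Around C4 the structure has C4-O8 with a bond order of 1.29 at the transition state and C3-C4 with a bond order of 1.47. On the other side of the ring stand C7-C1 with a bond order of 1.33 and C1-C6 with a bond order of 2.37. The two bonds named in the drawing have C3-C6 with a bond order of 0.28 and O8-C7 with a bond order of 0.55.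

How far along the path is this structure? C3-C6 has made 28% of its change in bond order, and O8-C7 has made 41% of its change in bond order. The two forming and breaking bonds have made 35% of their change in bond order on average, and the structure carries a synchronicity of 0.82 at the transition state. The blind forecast that the transition state would be central does not hold: the transition state is early.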